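Question: for the addition of `[CH:3]#[N+:8][NH-:6]` to `C[C:9]#[C:2]CO` giving `C[c:9]1[nH:6][n:8][cH:3][c:2]1CO`, describe the course of the bond changes along the computed path, locate the transition state and give the barrier.

Answer. Two bonds have to be made. C3-C2 forms between the terminal carbon of the three-atom partner and the alkyne carbon that carries the hydroxymethyl group. N6-C9 forms between the terminal nitrogen and the alkyne carbon that carries the methyl group. No bond of the drawn structures is broken outright. C3-N8 is drawn as a triple bond in the reactant and as a double bond in the product. C2-C9 is the triple bond of the alkyne and ends as a ring bond of the product. The atoms C3, N8, N6, C9 and C2 are joined in a closed chain once the two new bonds exist, so the product holds a ring of five atoms, and the reacting atoms form a ring of five at the transition state as well.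

The structures leave three things open. Does the path run through an intermediate or go through in one sweep? Where on the path does the transition state lie? How do the two new bonds stand relative to each other at that point?

Two conventions come before any number. For the bond measures, by bond order is meant the Wiberg bond order in the IAO basis, by charge the IAO charge. For the energies, the level is B3LYP-D3(BJ)/def2-SVP in the gas phase and the energies are given in electronic energy, unless something else is named; a barrier is counted from the complex of the two partners.

On the shape of the profile, the path runs in one stage. This leaves a single saddle point to find, and according to the calculation the transition state comes at 21% of the stretch of the path in which the bonds change. What to look at in the molecule there is the pair of contacts that close the ring, their lengths and their bond orders: 21% into the stretch of the path in which the bonds change, the electronic energy at B3LYP-D3(BJ)/def2-SVP in the gas phase stands at 15.9 kcal/mol above the complex of the two partners; C3-C2 is 2.31 Å long (bond order 0.23), N6-C9 is 2.44 Å long (0.19). On the comparison of the two contacts, at the transition state, C3-C2 and N6-C9 are about equally far along. As for the place of the saddle point, judged by how far the bond changes have come, the transition state is early.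

Beyond the saddle point the same two contacts remain the thing to watch, together with the energy relative to the complex. A point on the product side of the path serves for this: 76% into the stretch of the path in which the bonds change, the electronic energy at B3LYP-D3(BJ)/def2-SVP in the gas phase stands at 46.5 kcal/mol below the complex of the two partners; C3-C2 is 1.56 Å long (bond order 1.06), N6-C9 is 1.79 Å long (0.90).

The remaining part of the question is the height of the climb. The path's own top corresponds to a barrier in electronic energy above the complex of the two partners at B3LYP-D3(BJ)/def2-SVP in the gas phase that comes to 15.9 kcal/mol. A single-point energy on the same geometries yields a barrier in electronic energy above the complex of the two partners at ωB97M-V/def2-TZVP//B3LYP-D3(BJ)/def2-SVP in the gas phase that comes to 15.6 kcal/mol.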